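Which bonds change in this step, and what should I keep in mind about its numbers?

Start with the groups on the reacting atoms, read from the drawing: `c1ccc(CS[C:7]([O:5][CH2:8][CH:2]=[CH2:1])=[S:9])cc1>>c1ccc(CS[C:7](=[O:5])[S:9][CH2:1][CH:2]=[CH2:8])cc1`. As drawn, from left to right, this step is a [3,3] rearrangement of an O-allylic thiono compound to the S-allylic thiolo compound, drawn as one step.

The left side is one neutral molecule. Its central carbon, C7, is a thiocarbonyl carbon, double-bonded to S9 and single-bonded to O5, and a benzylsulfanyl group sits on it as well. O5 carries an allyl chain, attached through the methylene carbon C8; C2 is the middle carbon of that chain, and C1 is its terminal methylene end, double-bonded to C2. The chain bears no substituent: C1 and C8 are methylene carbons, and C2 is a methine carbon.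

The right side is again one neutral molecule, an isomer of the left one. It is a carbonyl compound, and its allyl chain hangs on S9 through C1, with C8 now the terminal methylene end. The new bond is S9-C1, between the sulfur and the carbon that stood at the free end of the chain on the left. The bond lost is O5-C8. At the central carbon, C7-O5 rises to a double bond and S9-C7 drops to a single bond. Within the chain, C8-C2 rises to a double bond and C2-C1 drops to a single bond.

Geometries, harmonic frequencies and energies are all computed at B3LYP-D3(BJ)/def2-SVP in the gas phase; a reaction energy here is the product side's energy less the reactant side's, taken between the reactant and the product, each at its lowest located minimum; in this class one molecule becomes another. This step's reaction energy is -14.1 kcal/mol in electronic energy and -14.7 kcal/mol with zero-point energy: a correction of -0.6 kcal/mol. Zero-point energy is what vibrations hold even at absolute zero; no molecule is gained or lost here, so the correction reflects stiffer or softer vibrations, not more or fewer of them. Taking every class together, over 14,077 computed steps in which one molecule becomes another, none larger than 26 non-hydrogen atoms, around a median of 0.0 kcal/mol, four in five of the corrections lie from -0.9 kcal/mol to +1.8 kcal/mol; so a step of no known class is estimated by its electronic reaction energy unchanged, with 1.8 kcal/mol as the margin. Among 344 counted steps of this class the median correction is -0.8 kcal/mol; -1.0 kcal/mol to -0.7 kcal/mol holds four in five; this step lies over that range. Knowing the class sharpens the estimate: take 0.8 kcal/mol off the electronic reaction energy of a further step to reach the one with zero-point energy, margin 0.2 kcal/mol, as far as that range reaches from the median; it is the correction's spread that the margin measures: how accurate the reaction energy is at this level is another matter. Worked on this step, the rule by the count of molecules keeps -14.1 kcal/mol; computed: -14.7 kcal/mol; 0.6 kcal/mol apart, inside the count's margin of 1.8 kcal/mol. By the class's median, -14.1 kcal/mol less 0.8 kcal/mol, the estimate for this step is -14.9 kcal/mol: a gap of 0.2 kcal/mol to the computed -14.7 kcal/mol, inside the class's margin of 0.2 kcal/mol; on this step the class's rule is the closer of the two; since the class's margin is the longer side of the class's range, a step beyond the end nearer the median can still lie inside that margin.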